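Look at the atoms that have to react in `N(C(=O)c1c(c2c(n(c1)C[C:3]#[CH:4])nccc2)=O)[C@@H](c1ccccc1)C(NC1CCCC1)=O.c1cc([N:7]=[N+:8]=[N-:9])ccc1OC>>c1(ccc(cc1)OC)-[n:7]1[c:3](Cn2cc(C(N[C@@H](c3ccccc3)C(NC3CCCC3)=O)=O)c(=O)c3c2nccc3)[cH:4][n:9][n:8]1`. In the substrate, C4 carries a hydrogen and C3 carries a methylene group, and that methylene is bonded to a ring nitrogen of the bicyclic core. The amide chain, with its phenyl group and its cyclopentyl ring, is attached at another ring carbon of that core, a few bonds away from C3. In the anisyl azide, N7 carries the aromatic ring, with the methoxy group para to it, N9 is the bare nitrogen at the tip of the chain, and N8 sits between them.

The drawing shows a cycloaddition of an azide to a terminal alkyne that gives the 1,5-triazole.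

C4-N9 forms and C3-N7 forms in the same step. The product carries a new five-membered ring, with the methylene group and the aromatic ring on neighbouring ring atoms. In that ring, C4 keeps its hydrogen, and N8 and N9 are bonded to each other. In the reactants, C4-C3 is drawn as a triple bond and N8-N9 as a double bond.

That leaves me with some plain questions. Do the new bonds form evenly, or has one come further than the other at the transition state? What has happened there to C4-C3 and N8-N9? Which partner gives up charge to the other? What is the barrier, and where does the step finish?

A word on terms: bond orders (Wiberg) and charges were taken from GFN2-xTB. Behind the coordinates and energies stands a neural network potential named OrbMol v2. The potential was fitted to ωB97M-V with def2-TZVPD. A small network taught on related steps at the potential's target DFT level corrected geometries and energies alike.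

Take the new bonds. C4-N9 in the transition structure, 2.05 Å, is shorter than C3-N7, 2.19 Å. The finished ring in the product has a C4-N9 separation of 1.36 Å at the path's product end and C3-N7 at 1.36 Å at the end of the path. For a second view of the same two bonds, the saddle point has a bond order of 0.32 for C4-N9 at the saddle and a bond order of 0.23 for C3-N7. Turning to the other bonds in my question, the saddle point has a bond order of 2.55 for C4-C3 and a bond order of 2.05 for N8-N9.

As for which partner gives, the substrate has given up electron density at the transition state, and the anisyl azide has taken up electron density at the transition state.

Now the energy: gas-phase electronic energy is meant, counted from the partners' complex. For this pair of reactants the calculation returns a 25.4 kcal/mol barrier. The step finishes with an energy change of -62.8 kcal/mol, between the path's two minima. A single arrangement and conformer of the partners was followed, and a lower one is not ruled out.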